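`c1ccc(-c2cn[c:7]([N:1]=[N+:6]=[N-:9])[n:3]c2)cc1>>c1ccc(-c2cn[c:7]3[n:1][n:6][n:9][n:3]3c2)cc1`

`CCC(=O)c1cn[c:7]([N:1]=[N+:6]=[N-:9])[n:3]c1>>CCC(=O)c1cn[c:7]2[n:1][n:6][n:9][n:3]2c1`

Each of the two reactions drawn here, read from left to right, is an azide-tetrazole ring closure.

What stays the same in the phenyl member and the propanoyl member is the reacting core. Each molecule is a pyrimidine, a six-membered ring with two nitrogen atoms, and each carries an azide group on C7, the ring carbon between those two nitrogens. One of these ring nitrogens is N3. In the azide chain, N1 is bonded to C7, N6 is the middle nitrogen with the formal plus charge, and N9 is the end nitrogen with the formal minus charge. In both reactions N3-N9 forms, joining the end of the chain to the ring nitrogen. This is the one new bond as drawn, and no bond is drawn as breaking. The atoms C7, N1, N6, N9 and N3 now make up a closed ring. That new ring has five atoms, four of them nitrogen, and it shares one carbon and one nitrogen with the old six-membered ring.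

One group differs. On the ring carbon opposite C7, the phenyl member carries a phenyl ring, and the propanoyl member carries a propanoyl group, a three-carbon ketone chain attached through its carbonyl carbon. That ring carbon gains no bond and loses none, and a ring carbon bearing hydrogen stands between it and N3. The products are the fused tetrazole and pyrimidine rings, each with its group still on that same carbon.

A gap is called only where it is larger than 1.0 kcal/mol; every barrier below is an electronic energy at B3LYP-D3(BJ)/def2-SVP; each structure is the one optimised in the gas phase, with the solvent model added by a single-point calculation; the two barriers have the same kind of zero: the reactant at its lowest located minimum.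

The barriers in the gas phase are 24.8 kcal/mol for the phenyl member and 26.0 kcal/mol for the propanoyl member, a gap of 1.2 kcal/mol with the phenyl member as the lower.

In a conductor-like polarizable continuum model of acetonitrile the calculation gives 22.8 kcal/mol for the phenyl member and 24.4 kcal/mol for the propanoyl member; the gap is 1.6 kcal/mol, and the lower barrier is the phenyl member's.

The phenyl member's barrier moves by -2.0 kcal/mol from the gas phase to the conductor-like model of acetonitrile, the propanoyl member's by -1.6 kcal/mol; with its sign, as the propanoyl member's barrier less the phenyl member's, the gap reads +1.2 kcal/mol and then +1.6 kcal/mol: a move of 0.4 kcal/mol.

Among 442 counted pairs that 386 reactions of the class form, barriers move by 1.0 kcal/mol in the median, gaps by 0.3 kcal/mol, each taken without its sign; in eight of ten pairs the gap moves by 0.5 kcal/mol at most; of the 85 pairs whose gap is called in the gas phase, the order in the conductor-like model of acetonitrile is the same in 62, the reverse in none and too close to call in 23; this pair is among those counted.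

With a further pair of the class in view, the gap in the gas phase stands for the gap in the conductor-like model of acetonitrile, give or take 0.5 kcal/mol in eight cases of ten; the barriers themselves move at least twice as far: 1.0 kcal/mol in the median against 0.3 kcal/mol; these numbers are on the change of medium alone, not on how true the continuum model is.

This pair's own move of the gap, 0.4 kcal/mol, lies within the 0.5 kcal/mol that covers eight cases of ten; the pair's order holds: the phenyl member has the lower barrier in the gas phase and in the conductor-like model of acetonitrile.

How often such an estimate holds was counted on some computed cases of the class; for further cases it may hold less often.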